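`C[C:1]1(C)[CH:5]=[CH:2][C:8](c2ccccn2)=[CH:3][S:9]1>>C[C:1](C)=[CH:5]/[CH:2]=[C:8](/c1ccccn1)[CH:3]=[S:9]`

`CC[C:8]1=[CH:3][S:9][C:1](C)(C)[CH:5]=[CH:2]1>>CC/[C:8]([CH:3]=[S:9])=[CH:2]/[CH:5]=[C:1](C)C`

Read from left to right, both reactions drawn here are of one class: each is a six-electron ring opening of a 2H-thiopyran, in which the bond from sulfur to the saturated ring carbon breaks, to an open-chain thiocarbonyl compound with a cis middle double bond.

Common to the 2-pyridyl member and the ethyl member is a six-membered ring that runs from S9 through C1, C5, C2, C8 and C3 and closes back on S9. In each reactant C1 is the saturated ring carbon and carries two methyl groups, while C5-C2 and C8-C3 are the ring's double bonds. In both reactions S9-C1 breaks, and no new bond forms between atoms that were apart. S9-C3, C1-C5 and C2-C8 each rise to a double bond. C5-C2 and C8-C3 each drop to a single bond. The two reactions differ in one group, which stands on C8. In the 2-pyridyl member it is a pyridine ring joined through the carbon beside its nitrogen; in the ethyl member it is a two-carbon chain. C8 is neither end of the breaking bond: its neighbour C3 is bonded to S9, and the path from C8 to C1 runs through C2 and C5. Each product is an open chain. C3 and S9 form its thiocarbonyl end on C8, which still bears the group, and C1, with its two methyl groups, forms the other end.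

The barriers are told in electronic energy, in the gas phase; the geometries come from B3LYP-D3(BJ)/def2-SVP for both levels; a barrier means, for both members, the height above the reactant at its lowest located minimum; gaps of 1.0 kcal/mol or less are left uncalled.

The 2-pyridyl member comes to a barrier of 29.8 kcal/mol at M06-2X/def2-TZVP, the ethyl member to one of 31.4 kcal/mol; between the two lies a gap of 1.6 kcal/mol, the 2-pyridyl member being the lower.

The barriers at ωB97M-V/def2-TZVP are 31.0 kcal/mol for the 2-pyridyl member and 32.9 kcal/mol for the ethyl member, a gap of 1.9 kcal/mol with the 2-pyridyl member as the lower.

The barriers move by +1.2 kcal/mol for the 2-pyridyl member and by +1.5 kcal/mol for the ethyl member between M06-2X/def2-TZVP and ωB97M-V/def2-TZVP; with its sign, as the ethyl member's barrier less the 2-pyridyl member's, the gap reads +1.6 kcal/mol and then +1.9 kcal/mol: a move of 0.3 kcal/mol.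

With 263 pairs of 242 reactions of this class counted, barriers move by 1.2 kcal/mol in the median, gaps by 0.2 kcal/mol, each taken without its sign; in eight of ten pairs the gap moves by 0.4 kcal/mol at most; the order that is called at M06-2X/def2-TZVP, in 154 pairs, stands at ωB97M-V/def2-TZVP in 148, is turned round in none and is too close to call in 6; this pair is one of those counted.

With a further pair of the class in view, carry the gap over from M06-2X/def2-TZVP to ωB97M-V/def2-TZVP unchanged and allow 0.4 kcal/mol, which covers eight cases of ten; a barrier by itself moves by 1.2 kcal/mol in the median, at least twice as far as a gap (0.2 kcal/mol); these numbers leave aside how near either level comes to the truth.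

This pair's gap moves by 0.3 kcal/mol, within the 0.4 kcal/mol that eight of ten keep; and the order stands: the lower barrier is the 2-pyridyl member's at M06-2X/def2-TZVP and at ωB97M-V/def2-TZVP.

How often such an estimate holds was counted on some computed cases of the class; for further cases it may hold less often.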